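Which groups sit on or next to the reacting atoms of `[N-:8]=[N+:7]=[O:2].Fc1ccc([C:1]#[CH:9])cc1>>Fc1ccc(-[c:1]2[o:2][n:7][n:8][cH:9]2)cc1`? The left side holds two molecules. One is a chain of three atoms, N8, N7 and O2, joined by double bonds and drawn with a negative formal charge on N8 and a positive formal charge on N7. Neither O2 nor N8 carries a substituent. The other molecule is a terminal alkyne: C9 carries a hydrogen, and C1 carries a benzene ring with a fluorine para to the alkyne.

The step drawn here, read from left to right, is a 1,3-dipolar cycloaddition of nitrous oxide to an alkyne.

What stands on the right? One molecule stands there, a five-membered ring of one oxygen, two nitrogens and two carbons, drawn aromatic and free of formal charges.

Which end of the chain meets which end of the alkyne? The oxygen end meets the carbon that bears the fluorinated ring, and the nitrogen end meets the carbon that bears the hydrogen.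

Which bonds are new? Two bonds form: O2-C1 and N8-C9.

Which bonds are gone? None is gone as a link between two atoms; what is lost is multiplicity. O2-N7, double on the left, drops to a single bond. C1-C9 is a triple bond on the left and an aromatic ring bond on the right.

A single level serves throughout, B3LYP-D3(BJ)/def2-SVP in the gas phase, for geometries and harmonic frequencies too; in this class two molecules become one; each reaction energy is the difference between the separate, relaxed molecules of the two sides: what the product side has, less what the reactant side has; each species counts as an ideal gas at 1 atm, 298.15 K; what is called the entropy term is minus the temperature times the change of entropy: plus where entropy is lost, minus where it is gained. This step's reaction energy is -45.9 kcal/mol in electronic energy and -31.6 kcal/mol in free energy: a correction of +14.3 kcal/mol. +12.0 kcal/mol is the entropy term by itself: two freely moving molecules have become one, which trades translation and rotation for vibration; beside the entropy term stands +2.3 kcal/mol of zero-point energy and thermal enthalpy. Leaving the class aside and counting all 30,148 computed steps in which two molecules become one, none larger than 28 non-hydrogen atoms, the correction has a median of +18.1 kcal/mol, and four in five lie between +16.0 kcal/mol and +19.8 kcal/mol; for a similar step of a class not counted here the rule by the count of molecules says: add 18.1 kcal/mol to its electronic reaction energy; margin 2.1 kcal/mol. That margin comes from the classes counted, most of them cycloadditions, and does not hold for every class: many steps that join two molecules add only about 15 kcal/mol. For the 119 steps counted in this class alone the correction has a median of +15.0 kcal/mol and spans +14.5 kcal/mol to +16.3 kcal/mol in four cases of five; the step told here stands under that range. The class's own rule puts the reaction energy in free energy of a further step of the class at its electronic reaction energy plus 15.0 kcal/mol, margin 1.3 kcal/mol, and at least four in five of the counted corrections lie that near the median; what the margin covers is the correction's spread, not the error of a reaction energy. Worked on this step, the rule by the count of molecules gives -27.8 kcal/mol; the calculation has -31.6 kcal/mol; the two lie 3.8 kcal/mol apart, outside the count's margin of 2.1 kcal/mol. Worked with the class's median, -45.9 kcal/mol plus 15.0 kcal/mol comes to -30.9 kcal/mol, which lies 0.7 kcal/mol from the computed -31.6 kcal/mol, inside the class's margin of 1.3 kcal/mol; the nearer estimate is the class's; a step beyond the end of the class's range that lies nearer the median can still lie inside the class's margin, which is that range's longer side.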